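The bonds to make in `C[C:7]#[N+:8][O-:3].C/[CH:2]=[N:1]/C>>C[C:7]1=[N:8][O:3][C@@H:2](C)[N:1]1C` are C7-N1 and O3-C2. The step drawn here, read from left to right, is a 1,3-dipolar cycloaddition of a nitrile oxide to an imine. The nitrile oxide `C[C:7]#[N+:8][O-:3]` has a methyl group on C7, and C7 is triple-bonded to N8. N8 bears a formal positive charge, and O3, singly bonded to N8, bears a formal negative one. The imine `C/[CH:2]=[N:1]/C` has a double bond between N1 and C2, with a methyl group on N1 and a methyl group and a hydrogen on C2. The product `C[C:7]1=[N:8][O:3][C@@H:2](C)[N:1]1C` is a five-membered ring of C7, N8, O3, C2 and N1, and it carries no formal charges. Nothing breaks outright: the triple bond C7-N8 is drawn as a double bond in the product, and N1-C2 drops to a single bond. In the ring, C2 is a stereocentre bearing hydrogen, methyl, O3 and N1, drawn as one configuration. N1 is bonded to three carbons: its methyl group, C2 and C7.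

All energies are electronic energies in the gas phase; a reaction energy is the difference between the separate, relaxed molecules of the two sides; the geometries come from B3LYP-D3(BJ)/def2-SVP and stay the same at both levels. At M06-2X/def2-TZVP this step's reaction energy is -43.3 kcal/mol; at ωB97M-V/def2-TZVP it is -46.1 kcal/mol; that is a shift of -2.8 kcal/mol. For this class (74 counted steps), the same change of level shifts the reaction energy by -2.8 kcal/mol in the median, by -3.5 kcal/mol to -1.8 kcal/mol in eight of ten; this step is among those counted and lies inside that span. As to a further step of the class, the estimate of the reaction energy at ωB97M-V/def2-TZVP is the value at M06-2X/def2-TZVP less 2.8 kcal/mol, give or take 1.0 kcal/mol, as far as that span reaches from the median; such a margin covers the move from one level to the other and says nothing of the error left at the second. Worked on this step, -43.3 kcal/mol less 2.8 kcal/mol makes -46.1 kcal/mol: the value at ωB97M-V/def2-TZVP, to the tenth.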